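How far along its path does the saddle point of this step lie, and where does that place the step among the others of its class?

The answer starts at the reactant end of the path, with every bond still as drawn, in the reaction `O=[C:9]1[O:10][C@H:6]2[CH:7]=[CH:2][C@:3]1(Cl)[CH:1]=[C:4]2c1ccc(C(F)(F)F)cc1>>O=[C:9]=[O:10].FC(F)(F)c1ccc(-[c:4]2[cH:6][cH:7][cH:2][c:3](Cl)[cH:1]2)cc1`. The step drawn here, read from left to right, is a retro-Diels-Alder loss of carbon dioxide from the bicyclic adduct of a 2-pyrone and an alkyne.

The reactant `O=[C:9]1[O:10][C@H:6]2[CH:7]=[CH:2][C@:3]1(Cl)[CH:1]=[C:4]2c1ccc(C(F)(F)F)cc1` is a bridged bicycle with C3 and C6 as its bridgeheads. Three bridges of two atoms each link these carbons: C9 and O10 form the lactone bridge, C2 and C7 form one alkene bridge, and C1 and C4 form the other. C9 carries the carbonyl oxygen and is bonded to C3, and O10 is bonded to C6. The bridgehead C3 bears a chlorine atom, and the bridgehead C6 bears a hydrogen atom. C4, next to C6, bears a phenyl ring with a trifluoromethyl group in the para position. C1 stands between C3 and C4 and carries a hydrogen atom, as do C2 and C7.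

Two bonds break in this step: C3-C9 and C6-O10. Both belong to the lactone bridge, and each ends at a bridgehead. Breaking them frees C9, O10 and the carbonyl oxygen as carbon dioxide, `O=[C:9]=[O:10]`, in which O10-C9 rises to a double bond. The carbons C3, C2, C7, C6, C4 and C1 stay behind as the new benzene ring of the biphenyl `FC(F)(F)c1ccc(-[c:4]2[cH:6][cH:7][cH:2][c:3](Cl)[cH:1]2)cc1`. In that ring, C3-C2, C3-C1, C7-C6 and C6-C4 gain double-bond character, while C2-C7 and C1-C4, drawn double in the reactant, drop to benzene ring bonds. The chlorine atom stays on C3 and the substituted phenyl ring stays on C4, with C1 between them, so the two groups stand meta to each other in the product. What remains to be settled is the position of the saddle point between these two ends.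

Counted from the minimum at the reactant end of the path, the energies are electronic, at B3LYP-D3(BJ)/def2-SVP in the gas phase; how far a bond has come is measured by the share made of its change in Wiberg bond order from end to end of the path. 14.5 kcal/mol is the barrier, -56.9 kcal/mol the reaction energy. The saddle point in numbers: C3-C9 1.84 Å (bond order 0.56) and C6-O10 1.86 Å (bond order 0.49). 41%: so far, on the mean, the two breaking bonds have come at the saddle point; over 372 steps of the class, computed alike, the median is 39%, and the middle eight tenths run from 36% to 41%: this step lies at the upper edge of that span, within a point of its end. Cut in two at their median reaction energy, -53.4 kcal/mol, these steps stand so: the more downhill half has its saddle points at a median of 39%, the other half at 39%: within a point of each other: in this class the two halves do not part; this step is of the more downhill half. Three classes, computed alike and ordered by their median reaction energies, each with that median and, behind it, the median of how far the bonds have come at its saddle points: this step's own class, 372 steps: -53.4 kcal/mol, 39%; 106 steps of the kind a Wolff rearrangement: -23.2 kcal/mol, 40%; 47 steps of the kind an addition of a carboxylic acid to a carbodiimide over a ring of six, giving the O-acylisourea: -5.9 kcal/mol, 48%. Over the steps of this step's class the bond in C3-C9's place is the further along at the saddle point in 0 of every 100, the one in C6-O10's place in 83; in 17 the two are level or no call can be made; for this step no call can be made. In this step's class the bonds have come within 3 points of the class's median in eight of ten or more of the steps: so much to allow for on a next step of the class. At the more reliable ωB97M-V/def2-TZVP the median reaction energy for the Wolff rearrangement would be about -33 kcal/mol in place of -23.2 kcal/mol.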